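In `C[NH:9][CH:8](O)[N:3]1C[C:2]1(C)O>>C[NH:9][C:2](C)(O)C/[N:3]=[CH:8]\O`, C8 carries a hydroxyl group and a hydrogen and sits between N3 and N9, N9 carries a methyl group and a hydrogen, and C2, next to N3, carries a methyl group and a hydroxyl group. A class here gathers steps in which the same bonds change; in this step a carbon-nitrogen bond forms, two carbon-nitrogen bonds break and a carbon-nitrogen single bond becomes a double bond; its fellow members are steps that start from one molecule, from a public data set, recomputed here. The sorting looks at the changing bonds and at which of them share an atom, at nothing beyond in the molecule; the members hold up to 10 non-hydrogen atoms. The reactant is built on a three-membered ring of N3, C2 and a methylene carbon, with C8 as the substituent on the ring nitrogen N3. C2 has no hydrogen on it, and N9 is tied to the ring only through C8. In this step N9 changes partners: C8-N9 breaks and C2-N9 forms. C2-N3 breaks in the same step, and that opens the three-membered ring. C8-N3 rises to a double bond. At the saddle point C2, N3, C8 and N9 form a ring of four atoms. The product is an open chain with the methylene carbon between C2 and N3: C2 now bears the amine nitrogen N9 beside its methyl and hydroxyl groups, and N3 is doubly bonded to C8, which now has N3, a hydroxyl group and a hydrogen as its only partners. In this class one molecule passes through the saddle point; its barriers here are measured from the minimum at the reactant end of the path, at B3LYP-D3(BJ)/def2-SVP, gas phase, on that level's own geometries and harmonic frequencies. To the electronic barrier is added the change in zero-point energy, the energy that a molecule's vibrations keep even at absolute zero. This step's barrier goes from 44.2 kcal/mol in electronic energy to 42.5 kcal/mol with zero-point energy: by -1.7 kcal/mol. Four in five of 156 counted steps of the class show a correction from -3.6 kcal/mol to -1.6 kcal/mol, median -2.5 kcal/mol; this step's correction lies inside that range. For a further step of the class: its electronic barrier less 2.5 kcal/mol, margin 1.1 kcal/mol: enough in at least four of five counted steps. Checked on this step itself: 41.7 kcal/mol from the rule, 42.5 kcal/mol from the calculation, a distance of 0.8 kcal/mol, inside the margin.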